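What does the transition state look like for `C[CH:5](C)[CH:9](O)[OH:6]>>C[CH:5](C)[C:9](O)=[O:6].[H][H]`, and how high is its barrier?

On first sight of these structures the forecaster judged this a demanding step. Let us read the drawing slowly before we follow that thought. C9 carries two oxygens and the hydrogen H9, and one of those oxygens, O6, carries H6. Its neighbour C5 carries two methyl groups and the hydrogen H5. Three bonds break: C5-H5, C9-H9 and O6-H6. Two bonds form: H6-H5 and C5-H9. C9-O6 rises to a double bond, while the second hydroxyl on C9 stays in place. So H5 and H6 leave as molecular hydrogen, H9 moves over to refill C5, and the organic product is a carboxylic acid.

The forecaster reasoned that a hydroxyl hydrogen and a carbon-bound hydrogen should be hard to pair in a cyclic array. It argued that the hydrogen shift from C9 to C5 would add to that difficulty. The forecaster mistakenly thought the electrons could not flow in a simple closed loop, though the bonds lost and gained do alternate around such a loop. From that mistaken premise, it judged the step to be closer to a forbidden-type rearrangement than to an allowed pericyclic one. The forecaster expected the methyl groups and the second hydroxyl to offer limited help against the cost of breaking two strong bonds. The forecaster concluded that the barrier would lie above those of ordinary four-center eliminations. For the geometry, the forecaster expected a late transition state with the hydrogen pair largely formed. C5-H5 should then be considerably stretched. The forecaster reasoned that O6-H6 should stay shorter than C5-H5 because of its more electronegative atom and shorter starting length.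

Now let us take your questions one at a time, with the energy at the start. Before any energy, we fix the ground rules: unless something else is named, an energy here is an electronic energy at ωB97M-V/def2-TZVP on geometries from B3LYP-D3(BJ)/def2-SVP in the gas phase, and a barrier is counted from the minimum at the reactant end of the path. For this step the calculation gives a barrier of 93.1 kcal/mol in electronic energy above the minimum at the reactant end of the path at ωB97M-V/def2-TZVP//B3LYP-D3(BJ)/def2-SVP in the gas phase. The blind forecast of 98.0 kcal/mol for the barrier in electronic energy above the minimum at the reactant end of the path at ωB97M-V/def2-TZVP//B3LYP-D3(BJ)/def2-SVP in the gas phase lies 4.9 kcal/mol over the calculated value. The step also carries a reaction energy of 6.7 kcal/mol in electronic energy between the minima at the two ends of the path at ωB97M-V/def2-TZVP//B3LYP-D3(BJ)/def2-SVP in the gas phase.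

Next comes the saddle point itself, which has a single imaginary frequency of 916i cm-1. At the transition state the reacting atoms form a ring of six atoms. Look at the carbon end of the departing hydrogen, which goes from C5-H5 at 1.11 Å at the reactant end of the path to C5-H5 at 2.00 Å at the transition state. The forecast of 1.50 Å for C5-H5 is 0.50 Å shorter than the calculated value. At the hydroxyl end, the optimised structures have O6-H6 at 0.97 Å at the reactant end of the path and O6-H6 at 1.61 Å at the transition state. The forecast of 1.30 Å for O6-H6 is 0.31 Å shorter than the calculated value. The migrating hydrogen sits with C9-H9 at 1.18 Å and C5-H9 at 1.80 Å. The hydrogen pair shows H6-H5 at 0.86 Å, and then comes H6-H5 at 0.76 Å at the product end of the path. In the motion across the saddle, C5-H5 makes up 36% of the stretching of the several forming and breaking bonds in the imaginary mode, and O6-H6 makes up 36% of the stretching of the several forming and breaking bonds in the imaginary mode.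

Let us turn to the electrons, where the charges are IAO charges and the bond orders are of Wiberg's kind, in the IAO basis, at B3LYP-D3(BJ)/def2-SVP. The hydrogen leaving carbon has 0.11 e on H5 at the reactant end of the path and then -0.09 e on H5 at the transition state. Its partner has 0.33 e on H6 at the reactant end of the path and then 0.09 e on H6 at the transition state. The carbonyl in the making shows C9-O6 with a bond order of 1.27. Now we can place each bond on its way from reactant to product. C5-H5 has covered 82% of the way to its product bond order, and O6-H6 has covered 78% of the way to its product bond order. H6-H5 has covered 74% of the way to its product bond order. For the migrating hydrogen, C9-H9 has covered 25% of the way to its product bond order, and C5-H9 has covered 19% of the way to its product bond order. Over the whole set of bonds, the several forming and breaking bonds have made 56% of their change in bond order on average. The step has a synchronicity of 0.70 at the transition state. The blind forecast that the transition state would be late does not hold: the saddle point is central.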